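Which groups sit on the reacting atoms? The step as drawn is `Cl[C:7]#[N+:6][O-:5].COC(=O)[C:1](CO)=[CH2:4]>>COC(=O)[C@:1]1(CO)[O:5][N:6]=[C:7](Cl)[CH2:4]1`.

The step drawn here, read from left to right, is a 1,3-dipolar cycloaddition of a nitrile oxide to an alkene.

What does the first molecule carry? It has three reacting atoms in a row, O5, N6 and C7, and one substituent, a chlorine atom on C7. C7 is triply bonded to N6. N6 carries a positive formal charge and O5 a negative one.

What does the second molecule carry? It is an alkene with its double bond between C4 and C1. C4 is a bare methylene end, with two hydrogens and no other group. C1 carries both substituents: a methyl ester group, attached through its carbonyl carbon, and a hydroxymethyl group, attached through its methylene carbon. These two carbons are the atoms next to C1, and neither group has a bond among those that change.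

Which atoms are joined? The carbon end of the first molecule meets the methylene end of the second: a new bond C7-C4 forms. The oxygen end meets the carbon with the two substituents: a new bond O5-C1 forms. Two bonds form in the same step, and none breaks. C4-C1 drops to a single bond, C7-N6 drops to a double bond, and the formal charges on N6 and O5 are gone.

What is new in the product? A five-membered ring now holds all five of these atoms. C1 bears O5 as its new substituent and is a stereocentre, and C4 is a ring methylene between C1 and C7.

On geometries from B3LYP-D3(BJ)/def2-SVP throughout: electronic energies in the gas phase, with barriers from the complex of the two partners. Counted from the separated molecules this step's barrier at B3LYP-D3(BJ)/def2-SVP is 1.0 kcal/mol: the two first bind to a complex 6.8 kcal/mol below them, and it is from that complex that the climb to the saddle point starts; so the barriers here count from it. Keep basis-set superposition in mind: with a double-zeta basis, partners that sit close use each other's basis functions, so the complex and the saddle point both come out a few kcal/mol too low relative to the separated molecules.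

This step's barrier reads 7.8 kcal/mol at B3LYP-D3(BJ)/def2-SVP and 10.6 kcal/mol at ωB97M-V/def2-TZVP, a move by +2.8 kcal/mol. Its class, 1,474 steps computed alike, has a median of +2.7 kcal/mol for that change, with eight of ten from +1.7 kcal/mol to +3.5 kcal/mol: this step lies inside that span. Add the class's median to a barrier at B3LYP-D3(BJ)/def2-SVP: in eight of ten or more of these steps the sum lay within 1.0 kcal/mol of the barrier at ωB97M-V/def2-TZVP; on a next step of the class allow for as much. For this step the sum is 10.5 kcal/mol and the barrier at ωB97M-V/def2-TZVP 10.6 kcal/mol: 0.1 kcal/mol apart, within the allowance; with nothing added the two barriers lie 2.8 kcal/mol apart; this step is itself among the 1,474 steps counted.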